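Notes for later, on one step. Reactant end of the path: every bond still as drawn on the left. One molecule is `COC(=O)CC#[N+][S-]`, the other is `C#Cc1cccnc1`, and the drawn result is `COC(=O)Cc1nscc1-c1cccnc1`. With the reacting atoms labelled, the whole step is `COC(=O)C[C:2]#[N+:4][S-:6].c1cncc([C:5]#[CH:7])c1>>COC(=O)C[c:2]1[n:4][s:6][cH:7][c:5]1-c1cccnc1`.

As drawn, from left to right, this step is a 1,3-dipolar cycloaddition of a nitrile sulfide to an alkyne.

Left molecule. A methyl ester group hangs on a methylene carbon, and that methylene carbon is bonded to C2. C2 is triple-bonded to N4, N4 carries a formal positive charge and is bonded to S6, and S6 carries a formal negative charge. So the reacting chain is three atoms long, C2, N4, S6, with C2 and S6 as its ends.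

Right molecule. A pyridine ring, six-membered as drawn, has an alkyne on one ring carbon; that carbon and the ring nitrogen are separated by one more ring carbon. C5 is the alkyne carbon bonded to the ring. C7 is the terminal alkyne carbon and bears the hydrogen.

The drawn result has a new five-membered ring. Going round it: C2, N4, S6, C7, C5, and back to C2. Two bonds form, C2-C5 and S6-C7. C2 keeps its methylene and ester arm, C5 keeps the pyridine ring, and C7 keeps its hydrogen. C2-N4 and C5-C7 are triple bonds on the left and ring bonds on the right. The formal charges of the left molecule are gone from the drawing.

Open questions for the walk along the path. Where does the transition state lie? How high is the barrier? Does the path have one stage or more? And do C2-C5 and S6-C7 change together or one after the other?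

Conventions for all that comes next: barriers are counted from the complex of the two partners; unless something else is named they are given in electronic energy, in the gas phase, at B3LYP-D3(BJ)/def2-SVP. For the bonds, by bond order is meant the Wiberg bond order in the IAO basis, by charge the IAO charge.

Now along the path, towards the transition state. The transition state lies at 26% of the stretch of the path in which the bonds change. Judged by how far the bond changes have come, the transition state is early.

What to read at that spot is the distance and the bond order of each new bond. At 26% of the stretch of the path in which the bonds change the electronic energy at B3LYP-D3(BJ)/def2-SVP in the gas phase is 13.3 kcal/mol above the complex of the two partners, with C2-C5 at 2.37 Å (bond order 0.21), S6-C7 at 2.58 Å (0.29).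

The height of this saddle point is the barrier of the step. The climb comes out as a barrier of 13.3 kcal/mol in electronic energy above the complex of the two partners at B3LYP-D3(BJ)/def2-SVP in the gas phase. Right beside it stands a barrier of 15.5 kcal/mol in electronic energy above the complex of the two partners at ωB97M-V/def2-TZVP//B3LYP-D3(BJ)/def2-SVP in the gas phase.

Now the question of stages. The path has a single stage.

Back to the two new bonds and their order along the stretch. S6-C7 reaches half of its change at 49% of the stretch of the path in which the bonds change, and C2-C5 reaches half of its change at 51% of that stretch.

Then one more point of the stretch, with the same two distances and bond orders to read. At 98% of the stretch of the path in which the bonds change the electronic energy at B3LYP-D3(BJ)/def2-SVP in the gas phase is 58.8 kcal/mol below the complex of the two partners, with C2-C5 at 1.48 Å (bond order 1.15), S6-C7 at 1.88 Å (1.13). The point at 98% of that stretch is not the path's end: its energy stands 13.3 kcal/mol above the minimum at the product end of the path. The calculation gives a -72.1 kcal/mol reaction energy in electronic energy between the minima at the two ends of the path at B3LYP-D3(BJ)/def2-SVP in the gas phase. For steps of this kind the more reliable ωB97M-V/def2-TZVP puts the reaction energy about 8 kcal/mol lower than B3LYP-D3(BJ)/def2-SVP does, which would make it about -80 kcal/mol for this step.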